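The question: what number is "the barrier" of the step `O=[N+]([O-])c1cccc([N:7]=[N+:1]=[N-:4])c1.CS(=O)(=O)[C:2]#[N:3]>>CS(=O)(=O)[c:2]1[n:7](-c2cccc([N+](=O)[O-])c2)[n:1][n:4][n:3]1`, given that one saddle point can be quoted in several ways? Two bonds have to be made, N7-C2 and N4-N3, and the drawing shows none broken. N7 is the azide nitrogen that carries the nitrophenyl ring, and N4 is the azide's terminal nitrogen. C2 and N3 are the carbon and nitrogen of the cyano group, and C2 carries the methylsulfonyl group. C2-N3 is a triple bond in the nitrile and a ring bond in the product. The new ring has five members, four nitrogens and one carbon. The step drawn here, read from left to right, is a 1,3-dipolar cycloaddition of an organic azide to a nitrile.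

How high does the path climb from the separated molecules? How far does that figure move from one kind of energy to the next, and how far from one level of theory to another? What follows is electronic energy at ωB97M-V/def2-TZVP on geometries from B3LYP-D3(BJ)/def2-SVP in the gas phase wherever nothing else is named, with each barrier counted from the separated molecules. On this convention the step has to cross a 17.7 kcal/mol barrier in electronic energy above the separated molecules at ωB97M-V/def2-TZVP//B3LYP-D3(BJ)/def2-SVP in the gas phase.

Zero-point energy comes first, and the same saddle point then carries an 18.5 kcal/mol barrier in electronic energy with zero-point energy above the separated molecules at ωB97M-V/def2-TZVP//B3LYP-D3(BJ)/def2-SVP in the gas phase. The enthalpy of activation is the enthalpy of the saddle point minus that of the starting molecules: electronic energy plus the zero-point, thermal and pressure-volume terms. Here the calculation gives an 18.1 kcal/mol barrier in enthalpy above the separated molecules at ωB97M-V/def2-TZVP//B3LYP-D3(BJ)/def2-SVP in the gas phase. Free energy is the next kind, and the harmonic treatment yields a 31.6 kcal/mol barrier in free energy (harmonic, 1 atm) above the separated molecules at ωB97M-V/def2-TZVP//B3LYP-D3(BJ)/def2-SVP in the gas phase. A different treatment of the low modes gives a 32.8 kcal/mol barrier in free energy (low modes after Grimme, 1 atm) above the separated molecules at ωB97M-V/def2-TZVP//B3LYP-D3(BJ)/def2-SVP in the gas phase. The standard state comes last, and the harmonic figure is then a 29.7 kcal/mol barrier in free energy (harmonic, 1 M) above the separated molecules at ωB97M-V/def2-TZVP//B3LYP-D3(BJ)/def2-SVP in the gas phase. The low-mode treatment on that standard state comes to a 30.9 kcal/mol barrier in free energy (low modes after Grimme, 1 M) above the separated molecules at ωB97M-V/def2-TZVP//B3LYP-D3(BJ)/def2-SVP in the gas phase. The level that supplied the geometries shows this passage as a shift: going from electronic energy to free energy (harmonic, 1 M) at B3LYP-D3(BJ)/def2-SVP in the gas phase raises the barrier, counted from the separated molecules, by 12.0 kcal/mol.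

Now the geometries stay fixed and only the level changes. The barrier in electronic energy above the separated molecules in the gas phase, always with the saddle point and the minima on both sides as optimised at B3LYP-D3(BJ)/def2-SVP, comes to 9.6 kcal/mol at B3LYP-D3(BJ)/def2-SVP, 18.0 kcal/mol at B3LYP/6-31G(d), 16.1 kcal/mol at B3LYP-D3(BJ)/def2-TZVP and 17.7 kcal/mol at ωB97M-V/def2-TZVP. Against the level of the geometries, going from B3LYP-D3(BJ)/def2-SVP to B3LYP/6-31G(d)//B3LYP-D3(BJ)/def2-SVP, in electronic energy in the gas phase, raises the barrier, counted from the separated molecules, by 8.4 kcal/mol. In the same comparison, going from B3LYP-D3(BJ)/def2-SVP to B3LYP-D3(BJ)/def2-TZVP//B3LYP-D3(BJ)/def2-SVP, in electronic energy in the gas phase, raises the barrier, counted from the separated molecules, by 6.5 kcal/mol.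

The step shows a reaction energy of -28.3 kcal/mol in electronic energy between the minima at the two ends of the path at B3LYP-D3(BJ)/def2-SVP in the gas phase. It has a reaction energy of -31.0 kcal/mol in electronic energy between the minima at the two ends of the path at ωB97M-V/def2-TZVP//B3LYP-D3(BJ)/def2-SVP in the gas phase.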